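A: Start with `C[C:1](=[O:2])[O:6][C@@H:4]([CH3:9])C#N` as drawn. C4 carries four different things: the ester oxygen O6, a cyano group, a hydrogen and the methyl carbon C9. O6 is bound to the acetyl carbon C1, and C1 bears the carbonyl oxygen O2 and a methyl group.

B: And H9?

A: H9 is one of the hydrogens on C9. The products are `C[C:1](=[O:6])[OH:2]` and `[CH2:9]=[CH:4]C#N`. H9-O2 forms, while H9-C9 breaks and C4-O6 breaks. C9-C4 rises to a double bond. Within the acetate, O6-C1 rises to a double bond and C1-O2 drops to a single bond.

B: Count the ring for me.

A: O2, C1, O6, C4, C9, H9. The reacting atoms form a ring of six at the transition state.

B: What would one say from the structures alone?

A: The forecaster reasoned that both cleavages would pass through a single cyclic transition state with no intermediate, so the path should run in one stage. The forecaster argued that the cyano group on C4 would make positive charge there costly. It reasoned that the hydrogen would therefore move toward O2 sooner, and that C4-O6 would stay intact until later. So H9-C9 was expected to change before C4-O6.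

B: And the height of the barrier?

A: The forecaster thought that two strong bonds would have to break with only partial bonds in the ring as compensation. It reasoned that conjugation in the product alkene would arrive mostly after the transition state, so the cyano group should give scant help. The transition state was expected to be central.

B: Then follow the path. Conventions before numbers, please.

A: On the energies, energies are given in electronic energy at B3LYP-D3(BJ)/def2-SVP in the gas phase, unless something else is named, and a barrier is counted from the minimum at the reactant end of the path. On the bonds, bond orders are Wiberg bond orders in the IAO basis and charges are IAO charges.

B: Where do H9 and O2 stand at the start of the stretch, and what is the state of the link from C4 to O6?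

A: In the calculation, at 1% of the stretch of the path in which the bonds change the electronic energy at B3LYP-D3(BJ)/def2-SVP in the gas phase is 16.4 kcal/mol above the minimum at the reactant end of the path, with H9-O2 at 1.85 Å (bond order 0.04), H9-C9 at 1.09 Å (0.90), C4-O6 at 1.54 Å (0.87).

B: Next I would watch H9 between its two partners, and the carbon-oxygen distance beside it. Where is the top?

A: The transition state comes at 49% of the stretch of the path in which the bonds change. There the hydrogen sits between carbon and oxygen: at 49% of the stretch of the path in which the bonds change the electronic energy at B3LYP-D3(BJ)/def2-SVP in the gas phase is 45.4 kcal/mol above the minimum at the reactant end of the path, with H9-O2 at 1.29 Å (bond order 0.38), H9-C9 at 1.33 Å (0.46), C4-O6 at 1.97 Å (0.38).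

B: Give me the barrier as a figure of its own, then a second level beside it.

A: The path itself has a barrier of 45.4 kcal/mol in electronic energy above the minimum at the reactant end of the path at B3LYP-D3(BJ)/def2-SVP in the gas phase. Single points on the same geometries yield a barrier of 51.2 kcal/mol in electronic energy above the minimum at the reactant end of the path at ωB97M-V/def2-TZVP//B3LYP-D3(BJ)/def2-SVP in the gas phase.

B: How does the blind figure compare?

A: The blind forecast of 50.0 kcal/mol for the barrier in electronic energy above the minimum at the reactant end of the path at B3LYP-D3(BJ)/def2-SVP in the gas phase lies 4.6 kcal/mol over the calculated value.

B: Now the shape of the path.

A: The blind forecast that the path would run in one stage holds: the path has a single stage.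

B: Position of the saddle point?

A: As to that, the forecast that the transition state would be central holds: judged by how far the bond changes have come, the transition state is central.

B: That leaves the sequence of the two cleavages. Where does each bond cross its midpoint?

A: For the hydrogen's old bond, H9-C9 reaches half of its change at 49% of the stretch of the path in which the bonds change. For the ester link, C4-O6 reaches half of its change at 46% of that stretch. For the new bond to oxygen, H9-O2 reaches half of its change at 50% of that stretch.

B: And the sequence itself?

A: The blind forecast that H9-C9 would change before C4-O6 along the path stays open: the calculation does not settle it.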